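`CC(C)(C(=O)C(F)(F)F)[C:8]#[CH:3].C[S:6][OH:5]>>CC(C)(C(=O)C(F)(F)F)/[CH:8]=[CH:3]/[S@@:6](C)=[O:5]`

`CC(C)(c1cccc(Cl)c1)[C:8]#[CH:3].C[S:6][OH:5]>>CC(C)(c1cccc(Cl)c1)/[CH:8]=[CH:3]/[S@:6](C)=[O:5]`

The two reactions drawn here belong to one class: read from left to right, each is a syn addition of a sulfenic acid to an alkyne over five centres, giving the vinyl sulfoxide.

In both reactions the same sulfenic acid takes part: S6 carries a methyl group and is bonded to O5, and O5 carries H5. The alkyne also offers the same reacting unit in both, a terminal carbon-carbon triple bond in which C3 carries a hydrogen and C8 carries a quaternary carbon. That quaternary carbon bears two methyl groups. Two bonds form and one breaks, the same three in the trifluoroacetyl member and the 3-chlorophenyl member: C8-H5 forms, C3-S6 forms, and O5-H5 breaks. C8-C3 is drawn as a triple bond in the alkyne and as a double bond in the product.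

The one group that is changed is the remaining substituent on the quaternary carbon. In the trifluoroacetyl member it is a trifluoroacetyl group, joined through its carbonyl carbon, which also bears a trifluoromethyl group. In the 3-chlorophenyl member it is a benzene ring with chlorine in the meta position to the point of attachment. This group stands neither on a reacting atom nor next to one, since the quaternary carbon lies between it and C8.

Each product is a vinyl sulfoxide: C3 carries S6, C8 carries the former H5 and the quaternary carbon, and S6 bears its methyl group and O5, drawn doubly bonded. S6 and the quaternary carbon stand trans across C8-C3.

A barrier means, for both members, the height above the separated molecules; which barrier is the lower is said only for gaps over 1.0 kcal/mol; the barriers are told at B3LYP-D3(BJ)/def2-SVP, in the gas phase, all of them; each structure is optimised at B3LYP-D3(BJ)/def2-SVP, and the harmonic frequencies are computed on it at the same level; zero-point-corrected means that the zero-point energy of the harmonic vibrations is added to the electronic energy. In electronic energy the calculation gives 6.4 kcal/mol for the trifluoroacetyl member and 8.5 kcal/mol for the 3-chlorophenyl member; the gap is 2.1 kcal/mol, and the lower barrier is the trifluoroacetyl member's. The trifluoroacetyl member's barrier stands at 5.6 kcal/mol and the 3-chlorophenyl member's at 7.2 kcal/mol in the zero-point-corrected energy; between the two lies a gap of 1.6 kcal/mol, the trifluoroacetyl member being the lower. The trifluoroacetyl member's barrier moves by -0.8 kcal/mol from electronic energy to the zero-point-corrected energy, the 3-chlorophenyl member's by -1.3 kcal/mol; the gap between the two, counted as the 3-chlorophenyl member's barrier less the trifluoroacetyl member's, changes from +2.1 kcal/mol to +1.6 kcal/mol, by 0.5 kcal/mol. With 208 pairs of 166 reactions of this class counted, the median size of a barrier's move is 1.3 kcal/mol, that of a gap's move 0.2 kcal/mol; 0.4 kcal/mol or less holds for eight of ten gaps; among the 96 pairs with a called gap in electronic energy the order is the same in the zero-point-corrected energy for 91, the other way round for none and too close to call for 5; this pair is one of those counted. Turning to a further pair of the class, the gap in the zero-point-corrected energy is usually found within 0.4 kcal/mol of the gap in electronic energy; a barrier by itself moves by 1.3 kcal/mol in the median, at least twice as far as a gap (0.2 kcal/mol); these numbers leave aside how near the harmonic treatment comes to the truth. The gap of this pair moves by 0.5 kcal/mol, which lies beyond the 0.4 kcal/mol of eight in ten; the trifluoroacetyl member has the lower barrier in electronic energy and in the zero-point-corrected energy alike: the order holds.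

How often such an estimate holds was counted on some computed cases of the class; for further cases it may hold less often.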